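Looking at `N[c:2]1[o:9][cH:3][cH:4][cH:7]1` beside `N[C:2]#[C:7][CH2:4][CH:3]=[O:9]`, the forecaster thought of a ring opening joined to a hydrogen shift between neighbouring carbons. Let us put the drawn facts on the board. The reactant is a five-membered ring with an amino group on C2. In the product C2-O9 is broken and the chain lies open. H7 has left C7 and sits on C4, which is now a methylene carbon. C3 and O9 make up an aldehyde, C3-C4 is now a single bond, and C2-C7 has become a triple bond.

The forecaster reasoned that two costs would stack up. It expected the furan to give up its ring stabilisation and a strong ring bond to oxygen. It thought the amino lone pair should feed density toward C2 and should ease that cost somewhat. The forecaster pictured the migrating hydrogen as bridging the two carbons, and it guessed the contact to C4 would be the slightly longer of the two partial bonds. The forecaster judged that the open product should lie above the ring, and that the geometry would have moved along by the saddle point. From these two thoughts it concluded that the transition state would be neither early nor late. The barrier, it argued, should be high.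

Now we turn to the computed structure, and we begin with the hydrogen. At the start we have C7-H7 at 1.09 Å at the reactant end of the path. The optimised saddle point, where the reacting atoms form a ring of six, shows C4-H7 at 1.15 Å at the transition state. On that contact, the forecast of 1.38 Å for C4-H7 is 0.23 Å longer than the calculated value. For the bond that H7 is leaving, the calculation finds C7-H7 at 1.67 Å. The forecast of 1.28 Å for C7-H7 is 0.39 Å shorter than the calculated value. What does the ring bond to oxygen do meanwhile? We go from C2-O9 at 1.35 Å at the reactant end of the path to C2-O9 at 1.40 Å at the transition state.

Lengths are one way to look at it, and bond orders are another, so let us fix a convention: by bond order is meant the Wiberg bond order in the IAO basis, by charge the IAO charge, at B3LYP-D3(BJ)/def2-SVP. For the hydrogen, C4-H7 has covered 78% of the way to its product bond order at the transition state, and C7-H7 has covered 85% of the way to its product bond order. For the oxygen, C2-O9 has covered 9% of the way to its product bond order. Along the whole path, along the path C7-H7 changes before C2-O9. The vibration that carries the molecule over the top has a single imaginary frequency of 636i cm-1, and of the stretching of the three forming and breaking bonds in the imaginary mode, C7-H7 makes up 96%. Averaging over the set, on average the three forming and breaking bonds stand at 57% of their change in bond order at the transition state. As to where the saddle point lies, the blind forecast that the transition state would be central holds: the saddle point is central.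

The energy remains. Our convention is this: barriers are counted from the minimum at the reactant end of the path; unless something else is named they are given in electronic energy, in the gas phase, at ωB97M-V/def2-TZVP//B3LYP-D3(BJ)/def2-SVP. Between the ring and the open chain we obtain a 38.5 kcal/mol reaction energy in electronic energy between the minima at the two ends of the path at ωB97M-V/def2-TZVP//B3LYP-D3(BJ)/def2-SVP in the gas phase. The climb to the saddle point comes out as a barrier of 89.0 kcal/mol in electronic energy above the minimum at the reactant end of the path at ωB97M-V/def2-TZVP//B3LYP-D3(BJ)/def2-SVP in the gas phase. Set against that number, the blind forecast of 68.0 kcal/mol for the barrier in electronic energy above the minimum at the reactant end of the path at ωB97M-V/def2-TZVP//B3LYP-D3(BJ)/def2-SVP in the gas phase lies 21.0 kcal/mol under the calculated value.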